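In `C1C[C:4](=[CH2:9])[C:7](=[CH2:3])C1.CC[CH:5]=[S:1]>>CC[C@H:5]1[CH2:9][C:4]2=[C:7](CCC2)[CH2:3][S:1]1`, C9-C5 and C3-S1 form as new bonds, and C9-C4, C7-C3 and C5-S1 each drops to a single bond. The step drawn here, read from left to right, is a hetero-Diels-Alder reaction of a diene with a thiocarbonyl compound. The diene `[CH2:9]=[C:4]1CCC[C:7]1=[CH2:3]` is a five-membered carbon ring in which the neighbouring ring atoms C4 and C7 each carry an exocyclic methylene group, C9 on C4 and C3 on C7. Neither C4 nor C7 bears a hydrogen, whereas C9 and C3 each bear two. Its partner `CC[CH:5]=[S:1]` is a thioaldehyde: C5 bears one hydrogen and an ethyl group and is doubly bonded to S1, which has no other neighbour. The product `CC[C@H:5]1[CH2:9][C:4]2=[C:7](CCC2)[CH2:3][S:1]1` is a single bicyclic molecule. Its new six-membered ring runs S1, C5, C9, C4, C7, C3 and back to S1, and it shares C4-C7 with the five-membered carbon ring. C4-C7 rises to a double bond, which stands at the fusion of the two rings. C9 and C3 are now ring methylene groups, C9 between C4 and C5, C3 between C7 and S1. S1 is a ring sulfur with the two carbon neighbours C3 and C5. C5 bears S1, C9, the ethyl group and one hydrogen, and is a stereocentre, drawn with one configuration. Electronic energies in the gas phase are used throughout; reaction energies are differences between the separate, relaxed molecules of the two sides; both levels are run on one set of geometries, from B3LYP-D3(BJ)/def2-SVP. At B3LYP-D3(BJ)/def2-SVP this step's reaction energy is -46.2 kcal/mol; at ωB97M-V/def2-TZVP it is -47.1 kcal/mol, a shift of -0.9 kcal/mol. For this class (160 counted steps), the same change of level shifts the reaction energy by -3.8 kcal/mol in the median, by -5.9 kcal/mol to -1.6 kcal/mol in eight of ten; this step, one of those counted, lies over that span. For a further step of this class, the class's rule gives that step's reaction energy at ωB97M-V/def2-TZVP as the one at B3LYP-D3(BJ)/def2-SVP less 3.8 kcal/mol, give or take 2.2 kcal/mol, as far as that span reaches from the median; the margin is on the shift between the two levels alone, not on how accurate either level is; 2.2 kcal/mol of margin on a median of 3.8 kcal/mol is more than half: what carries to a further step is the direction of the shift more than its size. Applied to this step, the rule turns -46.2 kcal/mol into -50.0 kcal/mol (less 3.8 kcal/mol), against -47.1 kcal/mol at ωB97M-V/def2-TZVP, a gap of 2.9 kcal/mol, outside the margin; the rule aside, only 0.9 kcal/mol separates the value at B3LYP-D3(BJ)/def2-SVP from the value at ωB97M-V/def2-TZVP: the estimate lies further off than that.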